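`COC(=O)[N-:1][N+:7](C)=[CH2:2].Clc1cccc([C:3]#[CH:8])c1`

The single change between the two reactions is the group on C3 of the terminal alkyne. In `[CH:8]#[C:3]c1cccc(Cl)c1` that group is 3-chlorophenyl, with a ring carbon bonded to C3 and the chlorine in the meta position of the ring; in `[CH:8]#[C:3]CC#N` it is cyanomethyl, a methylene carbon bonded to C3 and carrying the cyano group. The partner in both reactions is `[CH2:2]=[N+:7](C)[N-:1]C(=O)OC`, with a positive formal charge on N7, a negative one on N1, a methyl group on N7 and a methoxycarbonyl group on N1. The 3-chlorophenyl reaction, with its reacting atoms labelled, is `COC(=O)[N-:1][N+:7](C)=[CH2:2].Clc1cccc([C:3]#[CH:8])c1>>COC(=O)[N:1]1[N:7](C)[CH2:2][C:3](c2cccc(Cl)c2)=[CH:8]1`. Two bonds form: C2-C3 joins the methylene end of the partner to the substituted alkyne carbon, and N1-C8 joins the other end of the partner to the terminal alkyne carbon. C2-N7 drops to a single bond, and C3-C8, a triple bond in the alkyne, is a double bond in the product. The product holds a five-membered ring. The varied group stands on C3, an atom that gains a bond.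

How high is the barrier in each member, what happens to each new bond at the transition state, and where does the step end? For the energies, unless the sentence names something else, read every energy as electronic energy at ωB97M-V/def2-TZVP on geometries from B3LYP-D3(BJ)/def2-SVP in the gas phase and every barrier as measured from the separated molecules. From the cyanomethyl member to the 3-chlorophenyl member the barrier in electronic energy above the separated molecules at ωB97M-V/def2-TZVP//B3LYP-D3(BJ)/def2-SVP in the gas phase goes up by 1.6 kcal/mol, from 4.8 kcal/mol to 6.4 kcal/mol.

C2-C3 is the new bond at the carbon that bears the varied group. At this bond, C2-C3 at the transition state of the cyanomethyl member, 2.35 Å, is shorter than that bond at the transition state of the 3-chlorophenyl member, 2.39 Å. The other new bond, N1-C8, lies one atom away from the varied group, at the terminal carbon C8. At that bond, N1-C8 at the transition state of the cyanomethyl member, 2.19 Å, is longer than that bond at the transition state of the 3-chlorophenyl member, 2.12 Å. How far have the two forming bonds come in each member? In what comes next, by bond order is meant the Wiberg bond order in the IAO basis, at B3LYP-D3(BJ)/def2-SVP. The mean share of their change in bond order that the two forming bonds have made at the transition state of the cyanomethyl member, 25%, and that at the transition state of the 3-chlorophenyl member, 25%, are about the same. Within each member, C2-C3 and N1-C8 are about equally far along at the transition state of the cyanomethyl member, and N1-C8 and C2-C3 are about equally far along at the transition state of the 3-chlorophenyl member. For the evenness of the change, the synchronicity at the transition state of the 3-chlorophenyl member, 0.91, is smaller than that at the transition state of the cyanomethyl member, 0.98. On the position along the path, the transition state is early in both members.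

The step ends in the product ring, and at that end the reaction energy in electronic energy between the separate, relaxed molecules of the two sides at ωB97M-V/def2-TZVP//B3LYP-D3(BJ)/def2-SVP in the gas phase for the cyanomethyl member, -69.9 kcal/mol, is lower than that for the 3-chlorophenyl member, -68.0 kcal/mol. A second comparison of barriers stands beside the first: the barrier in electronic energy above the separated molecules at B3LYP-D3(BJ)/def2-SVP in the gas phase for the cyanomethyl member, -0.4 kcal/mol, is lower than that for the 3-chlorophenyl member, 1.3 kcal/mol. Does the barrier go along with the N1-C8 distance at the transition state? In this pair the lower barrier in electronic energy above the separated molecules at ωB97M-V/def2-TZVP//B3LYP-D3(BJ)/def2-SVP in the gas phase goes with the longer N1-C8 distance at the transition state.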